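`C/[N+:9]([CH2-:5])=[CH:2]\C.C[C:8]#[C:7]c1cccnc1`

Let us start at the board with what has to change. Two bonds have to be made, C2-C7 and C5-C8, and the drawing has none that breaks outright. We write the reaction out in full: `C/[N+:9]([CH2-:5])=[CH:2]\C.C[C:8]#[C:7]c1cccnc1>>C[N:9]1[CH2:5][C:8](C)=[C:7](c2cccnc2)[C@H:2]1C`. As drawn, from left to right, this step is a 1,3-dipolar cycloaddition of an azomethine ylide to an alkyne.

Take the left-hand molecule atom by atom. N9 carries a methyl group and the formal positive charge. C5 is a methylene end with the formal negative charge, bonded to N9. C2, which carries a methyl group and one hydrogen, is double-bonded to N9. In the other molecule, C7 and C8 are joined by a triple bond; C7 carries the pyridine ring and C8 a methyl group.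

Now the right-hand side. C5 is bonded to C8 and C2 to C7, so a ring closes, and we count its atoms: N9, C5, C8, C7 and C2, five in all. C2-N9 drops to a single bond. C7-C8 stands as a double bond in that ring, with the methyl group still on C8 and the pyridine ring still on C7. The formal charges on N9 and C5 are gone from the drawing. That is what the structures tell us; the rest is for the calculation.

We need energies from here on, and the convention goes on the board: here the level is B3LYP-D3(BJ)/def2-SVP in the gas phase, energies are told in electronic energy and a barrier is measured from the complex of the two partners, save where something else is named. Bond orders are Wiberg bond orders in the IAO basis and charges are IAO charges.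

Our eye goes to two pairs of atoms, C2 with C7 and C5 with C8. 2% into the stretch of the path in which the bonds change, the electronic energy at B3LYP-D3(BJ)/def2-SVP in the gas phase stands at 0.8 kcal/mol above the complex of the two partners; C2-C7 is 2.88 Å long (bond order 0.05), C5-C8 is 2.73 Å long (0.10).

Where does the transition state lie on this path? The transition state comes at 18% of the stretch of the path in which the bonds change. The climb to it comes out as a 1.4 kcal/mol barrier above the complex of the two partners, in electronic energy at B3LYP-D3(BJ)/def2-SVP in the gas phase. Beside that stands a 3.0 kcal/mol barrier above the complex of the two partners, in electronic energy at ωB97M-V/def2-TZVP//B3LYP-D3(BJ)/def2-SVP in the gas phase.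

How far have the two forming bonds come at that point? At the transition state the two forming bonds stand, on average, at 14% of their change in bond order; under 40% counts as early and over 60% as late, so it is early; the per cent of the stretch measures something else, the place on the way.

And do C5-C8 and C2-C7 change together or one after the other? Along the path C5-C8 changes before C2-C7. C5-C8 is half changed at 40% of the stretch of the path in which the bonds change, and C2-C7 is half changed at 64% of that stretch.

We walk on along the path to the same two pairs, C2 with C7 and C5 with C8. 73% into the stretch of the path in which the bonds change, the electronic energy at B3LYP-D3(BJ)/def2-SVP in the gas phase stands at 30.0 kcal/mol below the complex of the two partners; C2-C7 is 2.12 Å long (bond order 0.61), C5-C8 is 1.59 Å long (0.92). From the point at 73% of that stretch the energy has 43.4 kcal/mol yet to fall to the minimum at the product end of the path. The calculation has a -73.4 kcal/mol reaction energy between the minima at the two ends of the path, in electronic energy at B3LYP-D3(BJ)/def2-SVP in the gas phase.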